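`C[S@@:9](=[O:5])[CH2:2][CH2:7]C=O`

H7-O5 has to be made, and H7-C7 and C2-S9 have to be broken, in `C[S@@:9](=[O:5])[CH2:2][CH2:7]C=O>>C[S:9][OH:5].O=C[CH:7]=[CH2:2]`. The step drawn here, read from left to right, is a sulfoxide syn elimination.

What is the starting molecule? The reactant `C[S@@:9](=[O:5])[CH2:2][CH2:7]C=O` is a single open chain, with no ring and no formal charge as drawn. Sulfur S9 bears three groups: a methyl group, the oxygen O5 and the methylene carbon C2. The drawing also fixes the configuration at S9. C2 is joined to C7, another methylene carbon, and C7 carries H7, one further hydrogen and a formyl group.

Where do the reacting atoms stand relative to each other? S9 sits on C2, and H7 sits on the neighbouring carbon C7. O5 is the atom that receives H7, and it belongs to the same molecule, attached to S9. So the hydrogen moves from carbon to oxygen within one molecule, and no outside partner takes part. The formyl group on C7 carries none of the bonds that change.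

What is new in the products? One molecule has become two. In `C[S:9][OH:5]`, the new H7-O5 bond gives O5 a hydrogen, and S9 now bears just the methyl group and O5, joined to O5 by a single bond as drawn. In `[CH2:2]=[CH:7]C=O`, C7-C2 rises to a double bond. C2 is now a terminal methylene end, and C7 bears one hydrogen and the formyl group.

Geometries from B3LYP-D3(BJ)/def2-SVP; on them electronic energies in the gas phase, barriers from the reactant at its lowest located minimum. This step's barrier reads 13.7 kcal/mol at B3LYP-D3(BJ)/def2-SVP and 19.6 kcal/mol at B3LYP-D3(BJ)/def2-TZVP, a move by +5.9 kcal/mol. In its class, 62 steps computed alike, the same change comes to +6.5 kcal/mol in the median and to between +5.8 kcal/mol and +7.3 kcal/mol in eight of ten: this step lies inside that span. For a next step of this class computed alike: add the class's median to the barrier at B3LYP-D3(BJ)/def2-SVP and allow for 0.8 kcal/mol: in eight of ten or more of these steps the sum lay that near the barrier at B3LYP-D3(BJ)/def2-TZVP. For this step the sum is 20.2 kcal/mol and the barrier at B3LYP-D3(BJ)/def2-TZVP 19.6 kcal/mol: 0.6 kcal/mol apart, within the allowance; with nothing added the two barriers lie 5.9 kcal/mol apart; this step is itself among the 62 steps counted.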